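The formyl member: `O=C[C:2](=[CH2:4])[CH2:7][S:6][C:5]#[N:9]>>O=C[C:2]([CH2:4][N:9]=[C:5]=[S:6])=[CH2:7]`. The cyclopropyl member: `C1CC1[C:2](=[CH2:4])[CH2:7][S:6][C:5]#[N:9]>>C1CC1[C:2]([CH2:4][N:9]=[C:5]=[S:6])=[CH2:7]`. Taken from left to right as drawn, each of the two reactions is a [3,3]-sigmatropic rearrangement of an allylic cyanate or thiocyanate to an isocyanate or isothiocyanate.

The one change between the two members is the group on C2: a formyl group in the formyl member, a cyclopropyl group in the cyclopropyl member. On the left-hand side of each reaction stands an allylic thiocyanate, with S6 on C7 and a cyano group on S6. On the right-hand side stands an allylic isothiocyanate, with the chain N9, C5, S6 now hanging from C4. For both members, N9-C4 forms and S6-C7 breaks. C2-C4 drops to a single bond, and C7-C2 rises to a double bond. N9-C5 drops to a double bond, and C5-S6 rises to a double bond. The changed group sits directly on C2, on both sides, and C2 is itself an atom whose bonds change: the middle carbon of the unit C4, C2, C7.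

Lower means further towards the negative; at 1.0 kcal/mol or less apart, two reaction energies are too close to call; at neither level is a structure relaxed again: reactants and products stand as optimised at B3LYP-D3(BJ)/def2-SVP; gas phase and electronic energy are common to the four reaction energies; right-hand side less left-hand side, taken between the reactant and the product, each at its lowest located minimum: that is either member's reaction energy.

The formyl member has a reaction energy of -10.1 kcal/mol at B3LYP-D3(BJ)/def2-SVP, the cyclopropyl member one of -12.0 kcal/mol; the two differ by 1.9 kcal/mol, with the cyclopropyl member the lower.

For the reaction energy at B3LYP-D3(BJ)/def2-TZVP the calculation returns -5.3 kcal/mol for the formyl member and -7.3 kcal/mol for the cyclopropyl member; the difference comes to 2.0 kcal/mol, and the lower value belongs to the cyclopropyl member.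

The difference, the cyclopropyl member's reaction energy less the formyl member's, is what a formal exchange would cost or give: the cyclopropyl member's reaction forwards together with the formyl member's backwards.

The step from B3LYP-D3(BJ)/def2-SVP to B3LYP-D3(BJ)/def2-TZVP changes the reaction energy of the formyl member by +4.8 kcal/mol and that of the cyclopropyl member by +4.7 kcal/mol; the difference was -1.9 kcal/mol and becomes -2.0 kcal/mol: a change of 0.1 kcal/mol.

For 212 counted pairs from 155 reactions of the class, 0.4 kcal/mol is the median size of a difference's change, 2.3 kcal/mol that of a reaction energy's shift; in eight pairs out of ten the change is 0.8 kcal/mol or less; a lower member is named at B3LYP-D3(BJ)/def2-SVP in 153 pairs; at B3LYP-D3(BJ)/def2-TZVP that member stays lower in 146, gives way in none, and the call is too close in 7; this pair was itself counted for the class.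

For a pair of the class that was not counted, the difference at B3LYP-D3(BJ)/def2-TZVP can be put equal to the one at B3LYP-D3(BJ)/def2-SVP, a rule that is off by 0.8 kcal/mol or less eight times out of ten; the lower member stays the lower in 146 of 153 pairs that can be ranked; single reaction energies are shifted at least twice as much, 2.3 kcal/mol against 0.4 kcal/mol in the median; whether either level is right in itself, these counts do not say.

Carried over unchanged, this pair's difference would be off by 0.1 kcal/mol, within the 0.8 kcal/mol allowed; the cyclopropyl member stays the lower member, at B3LYP-D3(BJ)/def2-SVP and at B3LYP-D3(BJ)/def2-TZVP.

How often such an estimate holds was counted on some computed cases of the class; for further cases it may hold less often.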